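Groups at the reacting atoms, read off `COC[c:1]1nc[cH:6][n:2][n:5]1.CC(C)(F)[C:3]#[CH:8]>>COC[c:1]1nc[cH:6][cH:8][c:3]1C(C)(C)F.[N:2]#[N:5]`: C1 of the triazine ring carries a methoxymethyl group and is bonded to N5 and to the ring nitrogen that has no label. C6, the other ring carbon that reacts, bears a hydrogen and is bonded to N2 and to the unlabelled ring carbon. On the alkyne, C3 carries a carbon with a fluorine and two methyl groups, and C8 is the terminal carbon with its hydrogen.

The step drawn here, read from left to right, is a Diels-Alder reaction of a triazine or pyridazine with an alkyne in which dinitrogen leaves in the same kinetic step. From the saddle point the path followed at this level leads down to the aromatic ring and dinitrogen and passes the bicyclic adduct's geometry without stopping at a minimum.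

The triazine is a six-membered ring with three nitrogens, and N5 and N2 are its adjacent pair. C1 and C6 stand opposite each other across that ring, with N5 and N2 on one side between them and the unlabelled nitrogen and carbon on the other. The alkyne brings C3 and C8, joined by the triple bond. Two bonds form, C1-C3 and C6-C8, and two break, C1-N5 and N2-C6. N5 and N2 leave as dinitrogen, `[N:2]#[N:5]`, with N5-N2 now a triple bond, while C3-C8 drops from a triple bond to an aromatic one. The new ring, in `COC[c:1]1nc[cH:6][cH:8][c:3]1C(C)(C)F`, is a pyridine: six-membered, with the unlabelled nitrogen as its one nitrogen and C3 and C8 as ring members in place of N5 and N2. C1 now bears the methoxymethyl group and is bonded to C3, which bears the fluorinated carbon; C6 and C8, each with its hydrogen, are bonded to each other.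

Gas phase, electronic energies, barriers from the separated molecules; the geometries come from B3LYP-D3(BJ)/def2-SVP. The barrier of this step: 19.1 kcal/mol at B3LYP-D3(BJ)/def2-SVP; 24.1 kcal/mol at B3LYP-D3(BJ)/def2-TZVP; the move, +5.0 kcal/mol. The moves of 296 steps computed alike in its class have the median +3.5 kcal/mol; eight of ten are found in the span from +2.7 kcal/mol to +5.0 kcal/mol: this step lies at the upper edge of that span. Take what B3LYP-D3(BJ)/def2-SVP gives for the barrier of a next step computed alike, add the class's median, and the result estimates the B3LYP-D3(BJ)/def2-TZVP barrier within an allowance of 1.5 kcal/mol: in the class itself that held for eight of ten or more of the steps. Before anything is added, this step's two barriers stand 5.0 kcal/mol apart; the sum with the median, 22.6 kcal/mol, is 1.5 kcal/mol off, within the allowance. This step is itself among the 296 steps counted.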